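`C[C:1](C)(/[N:2]=[CH:8]/O)[NH2:5]`

Start with the ring of four atoms that the reacting atoms form at the saddle point, C1, N2, C8 and N5, and keep it in view as you read this reaction: `C[C:1](C)(/[N:2]=[CH:8]/O)[NH2:5]>>C[C:1](C)=[N:2][CH:8](O)[NH2:5]`. A class here gathers steps in which the same bonds change; in this step a carbon-nitrogen bond forms, a carbon-nitrogen bond breaks, a carbon-nitrogen single bond becomes a double bond and a carbon-nitrogen double bond becomes a single bond; its fellow members are steps that start from one molecule, from a public data set, recomputed here. Of a structure only the changing bonds, and which of them have an atom in common, decide on membership; 10 non-hydrogen atoms is the largest member's size.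

What are you looking at on the left? You have one neutral molecule, and C1 is a carbon with four neighbours: two methyl groups, the amino nitrogen N5 and the nitrogen N2. N2 carries no hydrogen; it is bound to C1 by a single bond and to C8 by a double bond. C8 bears a hydroxyl group and one hydrogen. Which bonds change? C1-N5 breaks, and C8-N5 forms as a new bond. C8-N2 drops to a single bond, and C1-N2 rises to a double bond. What is new on the right? C1 now bears a double bond to N2 beside its two methyl groups, and the amino group has its place on C8, which now has four single bonds: to N2, to the hydroxyl oxygen, to N5 and to its hydrogen.

The two barriers told here count from the minimum at the reactant end of the path; in this class one molecule passes through the saddle point; all at B3LYP-D3(BJ)/def2-SVP in the gas phase, the geometries and harmonic frequencies too. No vibration is ever at rest; what all of them keep at absolute zero is the zero-point energy, and its change enters the barrier. This step's barrier goes from 57.9 kcal/mol in electronic energy to 56.2 kcal/mol with zero-point energy: by -1.7 kcal/mol. 99 of this class's steps give a median correction of -1.6 kcal/mol; their middle four fifths span -2.5 kcal/mol to -0.8 kcal/mol; the step told here lies inside that range. Taking 1.6 kcal/mol off the electronic barrier of each of these steps gave the one with zero-point energy to within 0.9 kcal/mol in at least four cases in five: the margin to keep. Here: 57.9 kcal/mol less 1.6 kcal/mol leaves 56.3 kcal/mol, against 56.2 kcal/mol computed: 0.1 kcal/mol apart, inside the margin.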